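Question: for the ring contraction `O=[C:7]1[N:6]=[C:2](O)N[CH2:3]1>>O=[C:7]=[N:6][C@:2]1(O)N[CH2:3]1`, how high is the barrier, how long are the two changing carbon-carbon bonds at the saddle point, and where on the path does the saddle point lie?

The forecaster could see the two drawn structures, the list of bonds that change, and the method that was to be applied; it could see no energy, no length and no bond order. The structures themselves say this. The reactant `O=[C:7]1[CH2:3]N[C:2](O)=[N:6]1` is a five-membered ring in which the methylene carbon C3 is bonded to the carbonyl carbon C7, and N6 links C7 to the hydroxyl-bearing carbon C2. In the product `O=[C:7]=[N:6][C@@:2]1(O)[CH2:3]N1` the bond C3-C7 breaks and the bond C3-C2 forms, so C3, C2 and the amine nitrogen make up a three-membered ring. C7 is left outside that ring, bonded only to its oxygen and to N6.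

The forecaster pictured a migration of C3 from C7 to C2 across N6, in which C3 would be partly bonded to both carbons at once. It reasoned that a saturated methylene carbon without a stabilising substituent could draw little help from charge building up on it, but was mistaken in thinking that C3 lacks such a substituent: C3 bears the ring amine nitrogen, whose lone pair can stabilise positive charge there. The forecaster thought that the hydroxyl group and the ring amine would push some electron density toward C2, and that N6 would help somewhat at C7. Breaking a carbon-carbon bond at a carbonyl carbon with so little assistance should, in the forecaster's view, cost a very high barrier. The forecaster judged the product to be much the poorer in energy, since a conjugated five-membered ring would be traded for a three-membered one. From this it inferred that the saddle point should look like the product, that the new bond should already be rather short there, and that the breaking bond should be stretched a good way.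

Now the calculation, beginning with the geometry. The reacting atoms C3, C7, N6 and C2 form a ring of four atoms at the saddle point. The optimised saddle point has a C3-C2 distance of 1.90 Å at the transition state. The forecast of 1.90 Å for C3-C2 came out exactly right, which counts as a hit. The other carbon-carbon contact comes out as a C3-C7 distance of 2.32 Å. For this bond, the forecast of 2.25 Å for C3-C7 came out 0.07 Å too short, which counts as a hit.

The energy needs a convention: the level is ωB97M-V/def2-TZVP//B3LYP-D3(BJ)/def2-SVP in the gas phase and the energies are given in electronic energy, unless something else is named; a barrier is counted from the minimum at the reactant end of the path. The climb is found as a barrier of 79.8 kcal/mol in electronic energy above the minimum at the reactant end of the path at ωB97M-V/def2-TZVP//B3LYP-D3(BJ)/def2-SVP in the gas phase. On the height, the blind forecast of 62.0 kcal/mol for the barrier in electronic energy above the minimum at the reactant end of the path at ωB97M-V/def2-TZVP//B3LYP-D3(BJ)/def2-SVP in the gas phase came out 17.8 kcal/mol too low.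

What remains is the place of the saddle point on the path, which is read from bond orders; the charges are IAO charges and the bond orders are of Wiberg's kind, in the IAO basis, at B3LYP-D3(BJ)/def2-SVP. C3-C7 has made 78% of its change in bond order at the transition state, and C3-C2 has made 44% of its change in bond order. The two forming and breaking bonds have made 61% of their change in bond order on average. The blind forecast that the transition state would be late holds: the transition state is late.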